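`N#Cc1cccc([C:8]2=[CH:2][CH2:1][C:6](=[O:4])[CH2:7]2)c1`

Notes to self on what "the barrier" means for this ring opening. C6 is the carbonyl carbon of a five-membered ring, with O4 on it and a methylene on each side, C1 and C7. Across the ring lies the double bond C2-C8, and C8 carries a benzene ring with a cyano group on it. The whole reaction is `N#Cc1cccc([C:8]2=[CH:2][CH2:1][C:6](=[O:4])[CH2:7]2)c1>>N#Cc1cccc([C:8]([CH:2]=[CH2:1])=[CH2:7])c1.[C-:6]#[O+:4]`. C1-C6 breaks and C7-C6 breaks, so C6 leaves the ring with O4 as carbon monoxide, `[C-]#[O+]`. C1-C2 rises to a double bond, C8-C7 rises to a double bond, C6-O4 rises to a triple bond, and C2-C8 drops to a single bond. What stays behind is the open diene `C=CC(=C)c1cccc(C#N)c1`.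

How high is the saddle point of this step? And which number do I mean when I say so, given that one saddle point can be quoted in several kinds of energy and from more than one zero?

The convention comes first: the level is ωB97M-V/def2-TZVP//B3LYP-D3(BJ)/def2-SVP in the gas phase and the energies are given in electronic energy, unless something else is named; a barrier is counted from the reactant at its lowest located minimum. On that footing the step has a 55.9 kcal/mol barrier in electronic energy above the reactant at its lowest located minimum at ωB97M-V/def2-TZVP//B3LYP-D3(BJ)/def2-SVP in the gas phase.

Now the kinds of energy, one at a time. With the zero-point correction included, the calculation has a 53.4 kcal/mol barrier in electronic energy with zero-point energy above the reactant at its lowest located minimum at ωB97M-V/def2-TZVP//B3LYP-D3(BJ)/def2-SVP in the gas phase. Next on the way comes the enthalpy, and here the step shows a 53.8 kcal/mol barrier in enthalpy above the reactant at its lowest located minimum at ωB97M-V/def2-TZVP//B3LYP-D3(BJ)/def2-SVP in the gas phase. Going from electronic energy to enthalpy at B3LYP-D3(BJ)/def2-SVP in the gas phase lowers the barrier, counted from the reactant at its lowest located minimum, by 2.1 kcal/mol.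

The free energy of activation is the free-energy difference between the transition state and the reactant, the quantity that enters a rate expression. With harmonic treatment of all the modes, the step has a 53.2 kcal/mol barrier in free energy (harmonic, 1 atm) above the reactant at its lowest located minimum at ωB97M-V/def2-TZVP//B3LYP-D3(BJ)/def2-SVP in the gas phase. Going from electronic energy to free energy (harmonic, 1 atm) at B3LYP-D3(BJ)/def2-SVP in the gas phase lowers the barrier, counted from the reactant at its lowest located minimum, by 2.7 kcal/mol. Treating the low modes after Grimme gives a 53.2 kcal/mol barrier in free energy (low modes after Grimme, 1 atm) above the reactant at its lowest located minimum at ωB97M-V/def2-TZVP//B3LYP-D3(BJ)/def2-SVP in the gas phase. The standard state is the remaining choice, and with it the step has a 53.2 kcal/mol barrier in free energy (low modes after Grimme, 1 M) above the reactant at its lowest located minimum at ωB97M-V/def2-TZVP//B3LYP-D3(BJ)/def2-SVP in the gas phase.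

Now the starting point of the count. One molecule goes in. All the barriers above start from the same place. The other zero to check lies on the path itself, and it carries a 55.9 kcal/mol barrier in electronic energy above the minimum at the reactant end of the path at ωB97M-V/def2-TZVP//B3LYP-D3(BJ)/def2-SVP in the gas phase.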